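What does this step do to its atoms, and how far apart do its barriers lie between two kinds of calculation?

Start with the groups around the reacting atoms, as the drawing gives them: `N[CH:6]([NH:9][N:4]=O)[CH3:3]>>[H]/[N:9]=[CH:6]/N.O=[N:4][CH3:3]`. Its class: steps of two public data sets, computed anew, in which bonds between the same elements form, break and change their order in the same pattern.

The reactant, `[CH3:3][CH:6](N)[NH:9][N:4]=O`, is one small open-chain molecule with six heavy atoms. C6 is its branching point and carries four groups: the methyl carbon C3, an amino group, one hydrogen and N9. C3 has three hydrogens, and C6 is its one heavy neighbour. N9 carries one hydrogen and stands between C6 and N4. N4 is the nitrogen of a nitroso group, with a single bond to N9 and a double bond to oxygen. The chain therefore reads C3, C6, N9, N4, oxygen, with the amino group as a branch on C6. That amino group and the oxygen carry no labels, and neither takes part in a bond that changes.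

Now set the two sides of the reaction against each other. The methyl group stands on C6 in the reactant and on N4 in the product nitrosomethane, `[CH3:3][N:4]=O`, so C6-C3 breaks and C3-N4 forms. N9 and N4 are bonded in the reactant and lie in separate molecules on the product side, so N9-N4 breaks as well. C6-N9 rises to a double bond, and the other product is formamidine, `[H]/[N:9]=[CH:6]/N`, in which C6 still bears its amino group and its hydrogen, and N9 its own hydrogen. N4 now bears the methyl group and its oxygen. The reacting atoms C3, C6, N9 and N4 form a ring of four atoms at the saddle point.

Both barriers are electronic energies in the gas phase, counted from the minimum at the reactant end of the path, on geometries from B3LYP-D3(BJ)/def2-SVP. The barrier of this step: 72.3 kcal/mol at B3LYP/def2-SVP; 71.2 kcal/mol at B3LYP-D3(BJ)/def2-SVP; the move, -1.1 kcal/mol. The 48 steps of its class computed alike show -0.7 kcal/mol in the median for that change, eight of ten between -1.4 kcal/mol and 0.0 kcal/mol: this step lies inside that span. In eight of ten or more of these steps the class's median, added to the barrier at B3LYP/def2-SVP, gave the barrier at B3LYP-D3(BJ)/def2-SVP to within 0.7 kcal/mol: on a next step of the class computed alike allow for that much. On this step itself 72.3 kcal/mol with the median added gives 71.6 kcal/mol, 0.4 kcal/mol from the 71.2 kcal/mol at B3LYP-D3(BJ)/def2-SVP: within that allowance; with nothing added the two barriers lie 1.1 kcal/mol apart; this step is one of the 48 steps counted.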